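Let us begin with what the forecaster could see, and what not. It had the two reactants, `O=[C:5](O)[OH:3]` and `N[C:6](N)=[NH:2]`, and the single product, `N[C:6](N)([NH:2][OH:3])[C:5](=O)O`. It had the list of bonds that change, the method and the medium. It had no number from any calculation.

Read the structures yourself. In the reactants O3 is the oxygen of a hydroxyl group on C5, and N2 is double-bonded to C6, which also bears two amino groups. In the product C6 carries four single bonds, one of them to the carboxylic acid carbon C5, and N2 carries the hydroxyl group. So C5-C6 forms, O3-N2 forms, C5-O3 breaks, and C6-N2 drops to a single bond. How many atoms take part? Four: C5, C6, N2 and O3 make a ring of four atoms at the saddle point.

What did the forecaster make of this? The forecaster reasoned that a four-membered cyclic arrangement would give poor orbital overlap, since the forming and breaking bonds would lie nearly parallel. It thought that the amino groups on C6 would lose their conjugation as that carbon turned tetrahedral. The forecaster argued that a weak nitrogen-oxygen bond would replace a strong carbon-oxygen bond, so the product should lie above the reactants. On the height of the barrier it therefore expected a value typical of concerted rearrangements between closed-shell neutral molecules. The forecaster also held that the new bonding would have to be built up before the carbon-oxygen bond could give. From an uphill step of that kind it expected a late transition state. The carbon-carbon contact should then be fairly short, and the nitrogen-oxygen bond was expected to be partly made.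

Now the calculation, geometry to begin with. The saddle point shows lengths of 1.92 Å for C5-C6 and 1.89 Å for O3-N2 and 1.78 Å for C5-O3 at the transition state. How strongly are these atoms held to one another there? A word on definitions: bond orders are Wiberg bond orders in the IAO basis and charges are IAO charges, at B3LYP-D3(BJ)/def2-SVP on the data set's geometries. The calculation gives C5-C6 with a bond order of 0.45 at the transition state, O3-N2 with a bond order of 0.50 and C5-O3 with a bond order of 0.48. The fourth side of the ring is C6-N2 with a bond order of 1.30. On how far each bond has come: C5-C6 stands at 53% of its change in bond order, and O3-N2 stands at 51% of its change in bond order. For the breaking bond, C5-O3 stands at 54% of its change in bond order. For the three as a group, on average the three forming and breaking bonds stand at 52% of their change in bond order, and the calculation gives a synchronicity of 0.98 at the transition state.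

You now need energies, and a convention for them: the level is B3LYP-D3/TZVP in the gas phase and the energies are given in electronic energy, unless something else is named; a barrier is counted from the separate reactants, each as the data set optimised it on its own. The energies are the RGD1 data set's own, at B3LYP-D3/TZVP; the set assigned the saddle point to this reaction with a trained classifier and reports no path followed from it at a DFT level; bond orders and charges are ours, at B3LYP-D3(BJ)/def2-SVP on the data set's geometries. How high is the climb? The calculation gives a barrier of 88.2 kcal/mol in electronic energy at B3LYP-D3/TZVP in the gas phase (above the separate reactants, each as the data set optimised it on its own). Where does the product stand? The calculation gives a reaction energy of 32.0 kcal/mol in electronic energy at B3LYP-D3/TZVP in the gas phase (between the molecules of the two sides, each as the data set optimised it on its own). For the way back it gives a 56.2 kcal/mol reverse barrier in electronic energy at B3LYP-D3/TZVP in the gas phase (above the product as the data set optimised it on its own).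

Now go through the guesses one at a time. On the energy: the blind forecast of 58.0 kcal/mol for the barrier in electronic energy at B3LYP-D3/TZVP in the gas phase (above the separate reactants, each as the data set optimised it on its own) came out 30.2 kcal/mol too low. On the character of the saddle point: the blind forecast that the transition state would be late does not hold: this is a central transition state. On the carbon-carbon contact: the blind forecast of 2.05 Å for C5-C6 at the transition state came out 0.13 Å too long, which counts as a hit. On the oxygen-nitrogen contact: the forecast of 1.95 Å for O3-N2 came out 0.06 Å too long, which counts as a hit.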